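Start with the drawing: `c1ccc([C:7]#[N+:5][S-:3])cc1.CCCC[C:6]#[CH:8]>>CCCC[c:6]1[s:3][n:5][c:7](-c2ccccc2)[cH:8]1`. The phenyl ring sits on C7, C7 is joined to N5, and N5 is joined to S3. As drawn, S3 carries the negative charge and N5 the positive one. On the alkyne, the butyl chain sits on C6, while C8 carries a hydrogen at the open end of the triple bond. Two bonds form, C7-C8 and S3-C6. The product is a five-membered ring with the phenyl group and the butyl chain attached to it.

The step drawn here, read from left to right, is a 1,3-dipolar cycloaddition of a nitrile sulfide to an alkyne.

The forecaster reasoned that this dipole would be a high-energy species with a weak sulfur-nitrogen link. The forecaster thought that it would gain a great deal on becoming part of an aromatic ring, and it reasoned that the climb to the saddle point should be easy. The forecaster expected a great deal of energy to be released overall, because two pi bonds would give way to two sigma bonds and a fragile dipole would be used up.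

Now for the numbers: energies are given in electronic energy at ωB97M-V/def2-TZVP//B3LYP-D3(BJ)/def2-SVP in the gas phase and a barrier is counted from the separated molecules, unless something else is named. The calculation gives a barrier of 11.5 kcal/mol in electronic energy above the separated molecules at ωB97M-V/def2-TZVP//B3LYP-D3(BJ)/def2-SVP in the gas phase. On the height of the climb, the blind forecast of 12.0 kcal/mol for the barrier in electronic energy above the separated molecules at ωB97M-V/def2-TZVP//B3LYP-D3(BJ)/def2-SVP in the gas phase came out 0.5 kcal/mol too high, which counts as a hit.

Where does the count start? The two partners can first settle into a complex, and that minimum is a second zero. From that zero the path shows a barrier of 17.7 kcal/mol in electronic energy above the complex of the two partners at ωB97M-V/def2-TZVP//B3LYP-D3(BJ)/def2-SVP in the gas phase. The two zeros can also be set side by side on the geometry's own method: counted from the complex of the two partners the barrier in electronic energy at B3LYP-D3(BJ)/def2-SVP in the gas phase is 7.7 kcal/mol higher than counted from the separated molecules. The depth of the complex is no sharp number here: in a double-zeta basis close partners borrow each other's basis functions, and that lowers both the complex and the transition state by a few kcal/mol against the separated molecules.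

Next, keep the structures as they are and change only the method. Level after level on the same structures (the saddle point and the minima on both sides, from B3LYP-D3(BJ)/def2-SVP), the barrier in electronic energy above the separated molecules in the gas phase reads 7.4 kcal/mol at B3LYP-D3(BJ)/def2-SVP, 9.7 kcal/mol at B3LYP-D3(BJ)/def2-TZVP, 13.0 kcal/mol at ωB97X-D/6-311+G(d,p), 11.1 kcal/mol at ωB97X-D/def2-SVP and 11.5 kcal/mol at ωB97M-V/def2-TZVP. Taking the geometry's own method as the reference, going from B3LYP-D3(BJ)/def2-SVP to B3LYP-D3(BJ)/def2-TZVP//B3LYP-D3(BJ)/def2-SVP, in electronic energy in the gas phase, raises the barrier, counted from the separated molecules, by 2.3 kcal/mol. A second comparison runs the same way: going from B3LYP-D3(BJ)/def2-SVP to ωB97X-D/def2-SVP//B3LYP-D3(BJ)/def2-SVP, in electronic energy in the gas phase, raises the barrier, counted from the separated molecules, by 3.7 kcal/mol. The third one reads across to the remaining basis set: going from B3LYP-D3(BJ)/def2-SVP to ωB97X-D/6-311+G(d,p)//B3LYP-D3(BJ)/def2-SVP, in electronic energy in the gas phase, raises the barrier, counted from the separated molecules, by 5.6 kcal/mol.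

That leaves the destination of the step. The path ends with a -79.5 kcal/mol reaction energy in electronic energy between the minima at the two ends of the path at ωB97M-V/def2-TZVP//B3LYP-D3(BJ)/def2-SVP in the gas phase. The geometry's own method gives a -72.3 kcal/mol reaction energy in electronic energy between the minima at the two ends of the path at B3LYP-D3(BJ)/def2-SVP in the gas phase. The two sides also show a -86.0 kcal/mol reaction energy in electronic energy between the separate, relaxed molecules of the two sides at ωB97M-V/def2-TZVP//B3LYP-D3(BJ)/def2-SVP in the gas phase. The blind forecast of -78.0 kcal/mol for the reaction energy in electronic energy between the separate, relaxed molecules of the two sides at ωB97M-V/def2-TZVP//B3LYP-D3(BJ)/def2-SVP in the gas phase came out 8.0 kcal/mol too high.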